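Which bonds are made and broken in `C[B:3](C)[CH2:7]/[CH:4]=[CH:6]/C1CC1>>C[B:3](C)[C@@H:6](C1CC1)[CH:4]=[CH2:7]`, and how high is the barrier?

The bond to be made is B3-C6, and the bond to be broken is B3-C7. As drawn, from left to right, this step is a 1,3-borotropic shift of an allylboron compound.

Let us read the reactant slowly. The boron atom, B3, carries three carbon groups: two methyl groups and the chain that begins at C7. C7 is a methylene carbon, bonded to B3, to C4 and to two hydrogens. C4 bears one hydrogen and is joined by a double bond to C6, which bears one hydrogen and a cyclopropyl ring. Boron therefore stands at one end of this three-carbon chain, and the cyclopropyl ring stands at the other end. The double bond is drawn trans, with C7 and the cyclopropyl ring on opposite sides of it. No atom in the drawing carries a formal charge.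

Four bonds change, all among the four atoms B3, C7, C4 and C6. Beside the pair already named, C7-C4 rises to a double bond and C4-C6 drops to a single bond. The three carbons stay linked in the sequence C7, C4, C6 on both sides of the arrow. No bond of the two methyl groups or of the cyclopropyl ring changes.

In the product, `[CH2:7]=[CH:4][C@@H:6]([B:3](C)C)C1CC1`, C6 bears B3, the cyclopropyl ring, C4 and one hydrogen. These are four different groups, and C6 is drawn as a stereocentre with one configuration. C7 is now a terminal methylene carbon, doubly bonded to C4.

Gas phase, electronic energies, barriers from the reactant at its lowest located minimum; the geometries come from B3LYP-D3(BJ)/def2-SVP. From B3LYP-D3(BJ)/def2-SVP to ωB97M-V/def2-TZVP this step's barrier goes from 16.2 kcal/mol to 13.4 kcal/mol: by -2.8 kcal/mol. Over 131 steps of the class, computed alike, that change has a median of -1.6 kcal/mol; its middle eight tenths run from -2.9 kcal/mol to -0.5 kcal/mol: this step lies inside that span. The barrier at B3LYP-D3(BJ)/def2-SVP with the class's median added came within 1.3 kcal/mol of the barrier at ωB97M-V/def2-TZVP in eight of ten or more of these steps: allow for as much on a next step of the class. On this step itself 16.2 kcal/mol with the median added gives 14.6 kcal/mol, 1.2 kcal/mol from the 13.4 kcal/mol at ωB97M-V/def2-TZVP: within that allowance; with nothing added the two barriers lie 2.8 kcal/mol apart; this step is itself among the 131 steps counted.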